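`C[C:1]([CH3:2])=[C:7](C)[C:9](c1c(F)c(F)c(F)c(F)c1F)=[O:4]>>C[C:1](=[CH2:2])/[C:7](C)=[C:9](/c1c(F)c(F)c(F)c(F)c1F)[OH:4]`

`C[C:1]([CH3:2])=[C:7](C)[C:9](c1ccc(C#N)cc1)=[O:4]>>C[C:1](=[CH2:2])/[C:7](C)=[C:9](/c1ccc(C#N)cc1)[OH:4]`

Read from left to right, both reactions drawn here are of one class: each is a [1,5] sigmatropic shift of hydrogen from a methyl group, cis to the carbonyl group, to the oxygen of an enone or enal, giving a dienol.

The pentafluorophenyl member and the 4-cyanophenyl member share one reacting chain of C2, C1, C7, C9 and O4, with H2 on C2. In each reactant, C2 is a methyl carbon on C1, and C1 carries a second methyl group and is double-bonded to C7. C7 carries a methyl group of its own and is bonded to C9, the carbonyl carbon, whose oxygen is O4. Each reactant is an aryl ketone with a tetrasubstituted carbon-carbon double bond next to the carbonyl group. In both reactions, H2-O4 forms and H2-C2 breaks. In the same step, C2-C1 rises to a double bond, C7-C9 rises to a double bond, C1-C7 drops to a single bond and C9-O4 drops to a single bond. The one group that is changed is the aryl ring on C9. In the pentafluorophenyl member, fluorine stands on all five ring carbons that are not bonded to C9. In the 4-cyanophenyl member, a cyano group stands on the ring carbon opposite the one bonded to C9. C9 gains and loses no atom, and it stands next to O4, the atom that gains H2. The bond from C9 to the ring is drawn single on both sides. Each product is a dienol, with a hydroxy group on C9 and a methylene end at C2.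

Every barrier below is an electronic energy at B3LYP-D3(BJ)/def2-SVP; a barrier means, for both members, the height above the reactant at its lowest located minimum; both media use one set of geometries, optimised in the gas phase; which barrier is the lower is said only for gaps over 1.0 kcal/mol.

In the gas phase, the pentafluorophenyl member has a barrier of 26.0 kcal/mol and the 4-cyanophenyl member one of 27.6 kcal/mol: the pentafluorophenyl member has the lower barrier, by 1.6 kcal/mol.

In a conductor-like polarizable continuum model of toluene one finds a barrier of 26.4 kcal/mol for the pentafluorophenyl member and of 28.1 kcal/mol for the 4-cyanophenyl member; the pentafluorophenyl member's is the lower by 1.7 kcal/mol.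

With the change of medium the pentafluorophenyl member's barrier moves by +0.4 kcal/mol and the 4-cyanophenyl member's by +0.5 kcal/mol; with its sign, as the 4-cyanophenyl member's barrier less the pentafluorophenyl member's, the gap reads +1.6 kcal/mol and then +1.7 kcal/mol: a move of 0.1 kcal/mol.

For the 93 pairs counted in this class, which 86 reactions make up, the median size of a barrier's move is 0.6 kcal/mol, that of a gap's move 0.1 kcal/mol; 0.2 kcal/mol or less is the move of eight gaps in ten; of the 36 pairs whose gap is called in the gas phase, the order in the conductor-like model of toluene is the same in 32, the reverse in none and too close to call in 4; the count takes in this pair too.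

As for a further pair of this class, the gap in the conductor-like model of toluene is usually found within 0.2 kcal/mol of the gap in the gas phase; the barriers themselves move at least twice as far: 0.6 kcal/mol in the median against 0.1 kcal/mol; these numbers are on the change of medium alone, not on how true the continuum model is.

For this pair the gap's move is 0.1 kcal/mol: within the 0.2 kcal/mol that covers eight cases of ten; and the order stands: the lower barrier is the pentafluorophenyl member's in the gas phase and in the conductor-like model of toluene.

How often such an estimate holds was counted on some computed cases of the class; for further cases it may hold less often.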